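This case opens with a forecaster who had the drawn partners, the list of bonds that change, the level, the medium and the question asked. It could read connectivity, formal charges and ring size from these. It could see no orbital energy, no distance and no energy of any kind. Partner A is `[CH2-:7][N+:5]#[C:2]c1ccc([N+](=O)[O-])cc1`, which bears C2, N5 and C7, and partner B is `[CH:1]#[C:9]C(F)(F)F`, which bears C1 and C9. In partner A, C2 carries the ring with the nitro group and is joined through N5 to C7, a methylene end with a formal negative charge, while N5 carries the formal positive charge. In partner B, the triple bond links C1, which bears hydrogen, to C9, which bears the trifluoromethyl group. The new bonds are C7-C1 and C2-C9, and they close a five-membered ring in the product. As drawn, C2-N5 and C9-C1 each go from triple to double.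

The forecaster pictured a dipole adding across an alkyne. It reasoned that the trifluoromethyl group would make the alkyne electron-poor and C1 its electrophilic terminus. It argued that C7 should stay nucleophilic despite the nitro group and should reach toward C1. The forecaster expected C7-C1 to be well advanced at the transition state. It judged that C2-C9 would lag and stay long because C2 would be the less nucleophilic carbon (probably a mistake, since the nitrile carbon is usually the more nucleophilic end of a nitrile ylide) and C9 would be shielded by the trifluoromethyl group. The forecaster reasoned that the dipole would bend only slightly before bonding began and that the alkyne would need only a slight bend too. It concluded that a reactive dipole and an activated alkyne should face a small barrier above their complex. The forecaster expected an early transition state because the bonds should still be long and the reaction should be strongly exothermic.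

Turning to the calculation, the level is ωB97M-V/def2-TZVP//B3LYP-D3(BJ)/def2-SVP in the gas phase and the energies are given in electronic energy, unless something else is named; a barrier is counted from the complex of the two partners. The frontier orbitals open the account. Partner A has the HOMO of partner A at -6.0 eV at B3LYP-D3(BJ)/def2-SVP and the LUMO of partner A at -2.6 eV at B3LYP-D3(BJ)/def2-SVP. Partner B has the HOMO of partner B at -8.9 eV at B3LYP-D3(BJ)/def2-SVP and the LUMO of partner B at -0.3 eV at B3LYP-D3(BJ)/def2-SVP. The gap from the HOMO of partner B to the LUMO of partner A at B3LYP-D3(BJ)/def2-SVP, 6.2 eV, is larger than the gap from the HOMO of partner A to the LUMO of partner B at B3LYP-D3(BJ)/def2-SVP, 5.6 eV. The path runs in one stage, and the optimised saddle point has a single imaginary frequency of 263i cm-1. The climb to that saddle point comes out as a 4.3 kcal/mol barrier in electronic energy above the complex of the two partners at ωB97M-V/def2-TZVP//B3LYP-D3(BJ)/def2-SVP in the gas phase. The blind forecast of 6.0 kcal/mol for the barrier in electronic energy above the complex of the two partners at ωB97M-V/def2-TZVP//B3LYP-D3(BJ)/def2-SVP in the gas phase was 1.7 kcal/mol too high, which counts as a hit. The step as a whole carries a reaction energy in electronic energy between the minima at the two ends of the path at ωB97M-V/def2-TZVP//B3LYP-D3(BJ)/def2-SVP in the gas phase that comes to -99.2 kcal/mol.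

Now the geometry of the saddle point. The computed structure has a C2-C9 distance of 2.47 Å at the transition state. The forecast of 2.65 Å for C2-C9 was 0.18 Å too long. For the bond from C7 to C1 it has a C7-C1 distance of 2.54 Å. The forecast of 2.15 Å for C7-C1 was 0.39 Å too short. C2-C9 at the transition state, 2.47 Å, is shorter than C7-C1, 2.54 Å. Across the saddle point, C2-C9 makes up 26% of the stretching of the two forming bonds in the imaginary mode, and C7-C1 makes up 74% of the stretching of the two forming bonds in the imaginary mode. The closed ring carries a C2-C9 distance of 1.49 Å at the product end of the path and a C7-C1 distance of 1.49 Å.

The electronic side of the same structure comes next. Here, by bond order is meant the Wiberg bond order in the IAO basis, by charge the IAO charge, at B3LYP-D3(BJ)/def2-SVP. The two new bonds stand at a C2-C9 bond order of 0.18 at the transition state and a C7-C1 bond order of 0.19. The remaining bonds on the list carry a C2-N5 bond order of 2.06, a C9-C1 bond order of 2.66 and a C7-N5 bond order of 1.50. In terms of progress, C2-C9 has covered 16% of the way to its product bond order, and C7-C1 has covered 17% of the way to its product bond order. The two forming bonds have made 16% of their change in bond order on average, and C7-C1 and C2-C9 are about equally far along at the transition state. On the position of the saddle point along the path, the blind forecast that the transition state would be early holds: the saddle point is early.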